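I start with what the forecaster had. It saw the structures, the bonds that change, the level and the medium. All numbers of the calculation stayed hidden from it. So I begin where it began, with the drawing: `CC[CH:5](CC)[C:9](=O)[N:2]=[N+:7]=[N-:8]>>CC[CH:5](CC)[N:2]=[C:9]=O.[N:7]#[N:8]`.

As drawn, from left to right, this step is a Curtius rearrangement.

I read the atoms one by one. C9 is the carbonyl carbon. It carries the oxygen, the carbon C5 and the nitrogen N2. C5 carries two ethyl groups and one hydrogen. N2, N7 and N8 form a chain of three nitrogens on C9. In the drawn product C5 is bonded to N2, and N2 is bonded to C9. N7 and N8 leave as dinitrogen. So one bond forms and two break. C5-N2 forms. C5-C9 breaks. N2-N7 breaks. C9-N2 rises to a double bond, and N7-N8 rises to a triple bond.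

Now the forecaster's reasoning. The forecaster expected C5 to move from C9 to N2 while dinitrogen departs. It reasoned that a branched secondary carbon should migrate somewhat more readily than a primary one. It expected the climb to be slightly easier for that reason than in simpler cases. The forecaster pictured C5-C9 as noticeably stretched yet still intact at the saddle point. It expected N2-N7 to be elongated as dinitrogen begins to depart. The forecaster reasoned that the loss of dinitrogen should pull the geometry toward the reactant side. It also assumed that the migration would be only partly advanced at the saddle point. It concluded that the transition state would be early.

I turn to the calculation, and to the energy of the step. Unless something else is named, an energy here is an enthalpy at ωB97M-V/def2-TZVP on geometries from B3LYP-D3(BJ)/def2-SVP in the gas phase, and a barrier is counted from the minimum at the reactant end of the path. The calculation gives a barrier in enthalpy above the minimum at the reactant end of the path at ωB97M-V/def2-TZVP//B3LYP-D3(BJ)/def2-SVP in the gas phase that comes to 23.1 kcal/mol. The blind forecast of 27.0 kcal/mol for the barrier in enthalpy above the minimum at the reactant end of the path at ωB97M-V/def2-TZVP//B3LYP-D3(BJ)/def2-SVP in the gas phase was 3.9 kcal/mol too high. Next comes a reaction energy of -55.6 kcal/mol in enthalpy between the minima at the two ends of the path at ωB97M-V/def2-TZVP//B3LYP-D3(BJ)/def2-SVP in the gas phase.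

Now the geometry, one bond at a time. I take the carbon-carbon bond that breaks. The optimised structures have C5-C9 at 1.52 Å at the reactant end of the path and C5-C9 at 1.60 Å at the transition state. The forecast of 1.95 Å for C5-C9 was 0.35 Å too long.

I go on to the nitrogen-nitrogen bond that breaks. For this bond I find N2-N7 at 1.24 Å at the reactant end of the path and N2-N7 at 1.79 Å at the transition state. The forecast of 1.62 Å for N2-N7 was 0.17 Å too short.

The new bond remains. The computed path has C5-N2 at 2.21 Å and C5-N2 at 1.45 Å at the product end of the path.

I turn to bond orders. Bond orders are Wiberg bond orders in the IAO basis and charges are IAO charges, at B3LYP-D3(BJ)/def2-SVP. The new bond carries a bond order of 0.15 for C5-N2 at the transition state. The bond order of N2-N7 at the transition state, 0.49, is smaller than that of C5-C9, 0.76. The remaining two bonds carry a bond order of 1.45 for C9-N2 at the transition state and a bond order of 2.86 for N7-N8.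

I check two nitrogens for charge. On N7 I get a charge of 0.36 e on N7 at the reactant end of the path and a charge of 0.14 e on N7 at the transition state. On N2 I get a charge of -0.32 e on N2 at the reactant end of the path and a charge of -0.26 e on N2 at the transition state.

What is the shape of the path? The path has a single stage. I take the shares bond by bond. N2-N7 has made 66% of its change in bond order at the transition state. For the two bonds at C5, C5-C9 has made 20% of its change in bond order, and C5-N2 has made 14% of its change in bond order. N2-N7 is further along than C5-C9 at the transition state, and at the transition state, N2-N7 is further along than C5-N2.

One question remains: where the saddle point stands on the path. The three forming and breaking bonds have made 34% of their change in bond order on average at the transition state. The blind forecast that the transition state would be early holds: the transition state is early.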